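The forecaster thought at once of what this drawing would cost and what it would pay. The drawing in question is this: `c1(N=C2NCCN2)[cH:4][cH:8][c:5](cc1Cl)NC(c1ccc(cc1)N=C1NCCN1)=O.[CH3:2]>>N(=C1NCCN1)c1ccc(C(=O)N[C:5]2[C@H:8]([CH3:2])[CH:4]C(=C(Cl)C=2)N=C2NCCN2)cc1`. The step is an addition of a small carbon radical to a ring carbon of a six-membered aromatic ring.

What has to be known about the balance? The forecaster reasoned that the new sigma bond would be the gain, and that the ring would pay by losing its special stabilisation. It concluded that the net change in enthalpy should be clearly favourable.

What has to be known about the climb? The forecaster judged the hindrance at C8 to be limited. It thought the amide nitrogen and the chlorine would each offer some help to the developing radical. It reasoned that the methyl radical would be nearly neutral in polarity, so these effects should stay small. The forecaster expected only a slight lowering of the electronic barrier relative to plain benzene. It reasoned that joining two separate species would lose much translational and rotational entropy, and that this loss would come on top of the electronic barrier. It assumed that the large substrate would mostly stay a spectator.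

And the new bond? The forecaster reasoned that so favourable a step should have an early transition state. It pictured the methyl carbon distant from C8 at that point.

What kind of calculation is to answer these questions? Both geometries and energies rest on OrbMol v2 (a neural network potential). Values are gas-phase free energy (Grimme's treatment of low modes, 298 K, 1 atm), measured from the separated molecules.

How high is the climb, then? The step has a 19.0 kcal/mol barrier. The blind guess of 16.5 kcal/mol for the barrier lay 2.5 kcal/mol too low. One starting conformer underlies the barrier.

What separates the two sides? The calculation arrives at a reaction energy that comes to -4.7 kcal/mol between the isolated, relaxed molecules of both sides.

Which bonds need watching? C8-C4 and C5-C8 are the two ring bonds at the attacked carbon, and each becomes single in the product as drawn. What do their lengths say? The optimised structures have a C8-C4 length of 1.38 Å in the path's first minimum and a C5-C8 distance of 1.39 Å in the path's first minimum. Next stand a C8-C4 distance of 1.41 Å at the saddle point and a C5-C8 distance of 1.42 Å at the transition state. Then come a C8-C4 distance of 1.50 Å at the end of the path and a C5-C8 distance of 1.50 Å at the end of the path.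

What remains is the bond that forms. It comes out with C8-C2 measuring 1.55 Å at the product end. What does the saddle point have for that same pair of atoms? The calculation returns a C8-C2 separation of 2.19 Å in the transition structure. The guess of 2.30 Å for C8-C2 proved 0.11 Å too long. The potential imitates ωB97M-V in def2-TZVPD. The energy of the separated reactants was raised by four tenths of a kcal/mol, to agree with DFT on like steps.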